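Question: how far along its path does the saddle point of this step lie, and where does that place the step among others of its class?

The groups at the reacting atoms can be read straight from the drawn reaction, `F/[CH:3]=[C:10](c1ccccc1)/[CH:2]=[CH:1]\[CH:6]=[CH:5]/[CH3:8]>>F[CH2:3]/[C:10](c1ccccc1)=[CH:2]\[CH:1]=[CH:6]/[CH:5]=[CH2:8]`. In the reactant, C3 carries a fluorine atom and one hydrogen atom, and it is doubly bonded to C10. C10, next to C3, carries the phenyl group. At the other end of the chain, C8 is a methyl carbon attached to C5, and H8 is one of its three hydrogen atoms. C2, C1, C6 and C5, which lie between these ends, each carry one hydrogen atom and no other group. The reactant is an open chain of seven carbon atoms in the sequence C3, C10, C2, C1, C6, C5, C8, with double bonds at C10-C3, C1-C2 and C5-C6.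

The step drawn here, read from left to right, is a [1,7]-sigmatropic hydrogen shift.

One bond forms and one breaks: H8-C3 forms and H8-C8 breaks. H8 passes from one end of the chain to the other, from C8 to C3. The three double bonds of the chain shift along it in the same step. C10-C3 drops to a single bond, C1-C2 drops to a single bond, and C5-C6 drops to a single bond. C2-C10 rises to a double bond, C6-C1 rises to a double bond, and C8-C5 rises to a double bond. The seven carbon atoms stay in the same sequence, and the fluorine atom and the phenyl group stay on their carbons.

In the product, C3 carries the fluorine atom and two hydrogen atoms, one of them the former H8, and it forms a fluoromethyl group on C10. C10 still carries the phenyl group and is now doubly bonded to C2. C8 has become a methylene end, doubly bonded to C5. C8 is the one saturated carbon of the chain in the reactant, and C3 holds that place in the product. The fluorine atom therefore ends on the carbon that receives H8.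

At B3LYP-D3(BJ)/def2-SVP in the gas phase: electronic energies, counted from the minimum at the reactant end of the path; a bond's progress is the share made of its change in Wiberg bond order between the path's two ends. This step's barrier is 20.5 kcal/mol and its reaction energy +4.7 kcal/mol. At the saddle point H8-C3 measures 1.36 Å (bond order 0.46) and H8-C8 measures 1.37 Å (bond order 0.45). At the saddle point the two forming and breaking bonds have come 51% of their way on the mean; its class, 67 steps computed alike, has a median of 49%, with eight of ten from 46% to 51%: this step lies at the upper edge of that span, within a point of its end. Up to a reaction energy of -3.7 kcal/mol, their median, these steps make up the more downhill half, with saddle points at a median of 48%; the other half at 50%: in this class the bonds have come less far at the saddle points of the more downhill steps; this step is of the less downhill half. Its class beside two others computed alike, in the order of their median reaction energies; each gives that median and the median of how far the bonds have come at the saddle points: an intramolecular Diels-Alder reaction, 166 steps: -36.3 kcal/mol, 35%; a 1,3-dipolar cycloaddition of a sulfine (a thiocarbonyl oxide) to an alkene, 299 steps: -30.6 kcal/mol, 37%; this step's class, 67 steps: -3.7 kcal/mol, 49%. On a next step of this step's class allow for 3 points to either side of the class's median: eight of ten or more of its steps lie within that; less far the more downhill that next step is. With the geometries unchanged, a better level, ωB97M-V/def2-TZVP, gives this step a barrier of 28.0 kcal/mol. At ωB97M-V/def2-TZVP the median reaction energy for the 1,3-dipolar cycloaddition of a sulfine to an alkene would be about -27 kcal/mol in place of -30.6 kcal/mol.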